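`C[N-:2][N+:5]#[C:4]C(F)(F)F.C/[CH:9]=[CH:3]/C=O`

The ring in which the bonds change has five atoms, N2, N5, C4, C3 and C9, and they carry these labels in the reaction as drawn: `C[N-:2][N+:5]#[C:4]C(F)(F)F.C/[CH:9]=[CH:3]/C=O>>C[N:2]1[N:5]=[C:4](C(F)(F)F)[C@@H:3](C=O)[C@@H:9]1C`. The step drawn here, read from left to right, is a 1,3-dipolar cycloaddition of a nitrile imine to an alkene. Three of the ring atoms come from the nitrile imine `C[N-:2][N+:5]#[C:4]C(F)(F)F`. In that molecule N2 carries a methyl group and the formal negative charge, N5 carries the formal positive charge and is triple-bonded to C4, and C4 carries a trifluoromethyl group. The other two ring atoms come from crotonaldehyde `C/[CH:9]=[CH:3]/C=O`, where C3 and C9 are the two ends of the trans double bond; the aldehyde group stands on C3 and a methyl group on C9. The product side holds one neutral molecule, the five-membered ring `C[C@H:9]1[C@H:3](C=O)[C:4](C(F)(F)F)=[N:5][N:2]1C`. Two bonds form: C4-C3 joins the two molecules, and N2-C9 closes the ring. The C3-C9 double bond drops to a single bond. C4-N5, drawn triple on the left, is drawn double on the right. The formal charges on N2 and N5 are gone from the product as drawn. C3 and C9 are both stereocentres in the product.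

In this class two molecules become one; the geometries, the harmonic frequencies and the energies all come from one level, B3LYP-D3(BJ)/def2-SVP in the gas phase; both reaction energies are taken between the separate, relaxed molecules of the two sides, the reactant side's energy being taken off the product side's; 298.15 K, every species an ideal gas at 1 atm. This step's reaction energy: -66.1 kcal/mol in electronic energy, -46.2 kcal/mol in free energy; the correction is +19.9 kcal/mol. By itself the entropy term is +16.6 kcal/mol: of two molecules' translation and rotation only one molecule's is left in the product; beside the entropy term stands +3.3 kcal/mol of zero-point energy and thermal enthalpy. For the 22,021 computed steps of whatever class in which two molecules become one, the largest with 28 non-hydrogen atoms, +18.1 kcal/mol is the median correction, and from +16.1 kcal/mol to +19.7 kcal/mol lie four in five; without a class to go by, the estimate is the electronic reaction energy plus 18.1 kcal/mol, give or take 2.0 kcal/mol. That count is mostly of cycloadditions, though, and a whole class of any kind can lie outside its margin, often at about 15 kcal/mol. Set apart as this class, 324 counted steps show a median correction of +19.0 kcal/mol, with +18.1 kcal/mol to +20.4 kcal/mol for four in five; this step's own correction lies inside that range. To estimate the reaction energy in free energy of a further step of this class, add 19.0 kcal/mol to its electronic reaction energy and allow 1.4 kcal/mol, that range's farthest reach from its median; the two margins come from how far the corrections scatter; the error of the level itself is in neither. On this step, by the count of molecules alone, -66.1 kcal/mol plus 18.1 kcal/mol gives -48.0 kcal/mol, 1.8 kcal/mol from the computed -46.2 kcal/mol: inside the count's margin of 2.0 kcal/mol. Worked with the class's median, -66.1 kcal/mol plus 19.0 kcal/mol comes to -47.1 kcal/mol, 0.9 kcal/mol from the computed -46.2 kcal/mol, inside the class's margin of 1.4 kcal/mol; the nearer estimate is the class's.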